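Every bond stays in place on both sides of the step, and each molecule's start and end are drawn alike. The step, each time, is a biaryl-type turn through the plane. I have three molecules for you, and each has two aromatic rings joined by one single bond, which serves as the axis. A neural network potential named OrbMol v2 supplied coordinates and energies. Keep the atom labels in view as you read, as the whole argument hangs on them.

The first is `C(CN1CCC[C@H](C(O)=O)C1)N/N=[CH:1]/[c:7]1ccc[cH:3][c:2]1-[c:6]1[c:5](F)cc(c[c:4]1[F:8])F`, case A, where a benzene ring is joined through C2-C6 to a fluorinated benzene ring. The imine carbon C1 sits on C7, and its nitrogen chain runs on to a piperidine ring carrying a carboxylic acid. Next to the axis of case A, C7 bears an alkene or imine carbon, C3 bears a hydrogen, C5 bears a fluorine and C4 bears a fluorine. Going through the plane brings C7 of case A past C4 and C3 past C5.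

The second is `[H]/N=C1/N(C(/C(S1)=[CH:13]/[c:14]1c[nH][n:12][c:15]1-[c:18]1[c:17](F)ccc[cH:11]1)=O)c1sccn1`, case B, where a pyrazole ring is joined through C15-C18 to a fluorinated benzene ring. The alkene carbon C13 sits on C14 and ties it to a ring holding sulfur and a carbonyl group, with a thiazole on that ring's nitrogen. Of the four atoms beside the axis of case B, C14 bears an alkene or imine carbon, N12 is bare, C17 bears a fluorine and C11 bears a hydrogen. At the top of the barrier C14 of case B faces C11 and N12 faces C17.

The third is `n12[c:26]([C:23]3[CH2:20]CC(=O)N(N=3)c3c(Cl)cccc3Cl)[c:22](-[c:25]3[cH:27]ccc([c:21]3Cl)Cl)[n:19]c2cccc1`, case C, where a fused bicyclic ring with a bridgehead nitrogen is joined through C22-C25 to a chlorinated benzene ring. C26 carries C23, a member of a pyridazinone ring, and a second chlorinated benzene ring sits on that ring's nitrogen. Of the four atoms beside the axis of case C, C26 bears an alkene or imine carbon, N19 is bare, C21 bears a chlorine and C27 bears a hydrogen. At the top of the barrier C26 of case C faces C27 and N19 faces C21.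

How do the three barriers rank?

Barriers count from the first minimum, as gas-phase electronic energy. The turn in the pyrazole compound gives a barrier of 5.0 kcal/mol for case B. Each barrier comes from one starting conformer only. Beside it stand a 12.2 kcal/mol barrier for case C and a barrier of 24.1 kcal/mol for case A. From the lowest barrier to the highest the order is case B, case C, case A.

Now the geometry, one molecule at a time. At the top of the barrier the twist about C15-C18 of case B comes to 11°; it is about 55° in the starting form and about 55° in the final form. C13-C14 of case B turns as well on the way. Where C14 of case B passes C11, H13···H11 closes to 1.97 Å at the top of the barrier. End minus start of case B is 0.0 kcal/mol, too little to call one the lower.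

In the starting form the angle between the two ring planes of case C is about 55°, at the top of the barrier 11°, in the final form about 65°. The group joined through C23-C26 of case C turns as well. Where C26 of case C passes C27, the nearest approach is H20···H27 at 2.25 Å. The second minimum of case C sits 1.6 kcal/mol above the first. The potential aims to copy ωB97M-V with def2-TZVPD.

At the top of the barrier the angle between the two ring planes of case A comes to 6°; it is about 65° in the starting form and about 65° in the final form. A turn about C1-C7 of case A comes with the motion. At the top of the barrier, where C7 of case A meets C4, H1···F8 is down to 2.17 Å. Each molecule has one located transition state here, and more may exist. The step of case A ends 2.1 kcal/mol above its start. The molecules differ in more than the groups beside the axis.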